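`Cl[C:7]([CH:5]=[CH2:1])=[CH2:6].O=C/[CH:3]=[CH:2]/C(F)(F)F`

C1-C2 and C6-C3 form. No bond breaks as drawn. C5-C7 rises to a double bond, and C1-C5, C7-C6 and C2-C3 each drop to a single bond.

One partner is the diene `C=CC(=C)Cl`, labelled `Cl[C:7]([CH:5]=[CH2:1])=[CH2:6]`. Its four carbons run in the chain C1, C5, C7, C6. C1 and C6 are the two methylene ends, C5 bears one hydrogen, and C7 bears the chlorine, the diene's one substituent. The chlorine therefore stands on an inner carbon of the chain, directly next to the methylene end C6, while C1 has the unsubstituted C5 as its neighbour.

The other partner is the alkene `O=C/C=C/C(F)(F)F`, labelled `O=C/[CH:3]=[CH:2]/C(F)(F)F`. C2 and C3 are the two carbons of its double bond, drawn with the (E) arrangement, and each bears one hydrogen and one group. C3 bears the formyl group, and C2 bears the trifluoromethyl group.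

At the transition state, the reacting atoms form a ring of six atoms; the path is exo, and the diene is s-cis.

The product is `O=C[C@@H]1CC(Cl)=CC[C@H]1C(F)(F)F`, labelled `O=C[C@@H:3]1[CH2:6][C:7](Cl)=[CH:5][CH2:1][C@H:2]1C(F)(F)F`, a six-membered carbocycle with one ring double bond. Read round the ring, its atoms are C3, C6, C7, C5, C1 and C2, and C2 closes back onto C3. The chlorine stays on C7, one carbon of the ring double bond, and C5 is the other carbon, still bearing its hydrogen. C6 and C1 are now ring methylene groups flanking that double bond. The formyl group stays on C3 and the trifluoromethyl group on C2, so these two groups sit on adjacent ring carbons, both drawn as stereocentres. C3 and C7 have C6 alone between them.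

This reaction's class has a card, which rests on 50 reactions of our own computing; each is, as drawn, a Diels-Alder reaction, and has a path that joins its two ends; all of them are computed here along the path that puts the dienophile's carbonyl, cyano or nitro group exo (away from the diene's inner carbons) and places the carbon that bears it 1,3 to the diene's substituted carbon on the new ring, and pair a 2-substituted open-chain diene with an (E)-1,2-disubstituted alkene. At ωB97M-V/def2-TZVP//B3LYP-D3(BJ)/def2-SVP in the gas phase, all energies are electronic; a barrier counts from the separated molecules. The card's median barrier is 19.4 kcal/mol, and eight of ten of its barriers lie between 16.4 kcal/mol and 24.2 kcal/mol. Tried on its own members, each left out in turn, the median of the others misses the calculated barrier by 2.6 kcal/mol on the mean; 54% of these estimates lie within two kcal/mol. This reaction's own estimate, made without it, is 19.4 kcal/mol. The barrier from the calculation itself is 14.7 kcal/mol. That lies under the lower end of the span of the card's middle eight tenths. The estimate came out 4.7 kcal/mol too high, a miss larger than the card's mean error of 2.6 kcal/mol. At the saddle point, C1-C2: between 2.07 Å and 2.18 Å in eight of ten of the card's reactions, 2.13 Å by the card's estimate, 2.13 Å in the calculation; C6-C3: between 2.26 Å and 2.47 Å in eight of ten of the card's reactions, 2.38 Å by the card's estimate, 2.47 Å in the calculation. The saddle point is early, judged by how far the bond changes have come.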